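In `CC[C:3]1=[C:2](C#N)[C@H:4]2O[C@@H:9]1[CH:6]=[CH:8]2>>CC[c:3]1[c:2](C#N)[cH:4]o[cH:9]1.[CH:8]#[CH:6]` two bonds have to break: C4-C8 and C9-C6. The step drawn here, read from left to right, is a retro-Diels-Alder loss of an alkyne from a 7-oxanorbornadiene to a furan.

What is the reactant? The molecule `CC[C:3]1=[C:2](C#N)[C@@H:4]2[CH:8]=[CH:6][C@H:9]1O2` is a bicycle with two bridgehead carbons, C4 and C9. Three bridges join them: a single oxygen atom, the pair C2 and C3 linked by a double bond, and the pair C6 and C8 linked by a double bond. C4, C2, C3, C9, C6 and C8 make up a six-membered carbon ring. The oxygen with C4, C2, C3 and C9 makes up a five-membered ring, and the oxygen with C4, C8, C6 and C9 makes up another.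

What comes apart from what? Once C4-C8 and C9-C6 are cut, C6 and C8 leave as the alkyne `C#C`. The oxygen bridge and the pair C2 and C3 stay on C4 and C9, and that five-membered ring is the furan `CCc1cocc1C#N`. Every pair of atoms bonded in the products is already bonded in the reactant, so the step joins no atoms anew.

Which of the remaining bonds change? C6-C8 rises to a triple bond. In the furan, written with alternating bonds, C2-C3 drops to a single bond. C4-C2 gains double-bond character, and C3-C9 gains double-bond character in the same step.

What does this step bear at its reacting atoms? C4 and C9 each carry one hydrogen and the ring oxygen. C6 and C8 each carry one hydrogen and nothing else, so the alkyne leaves bare of groups. The groups sit one atom away from the breaking bonds. C2, bonded to C4, bears the cyano group, and C3, bonded to C9, bears the ethyl group. The bridgehead at C4 therefore has the cyano-bearing carbon beside it, and the bridgehead at C9 has the ethyl-bearing carbon beside it. Both groups stay on the furan, on neighbouring ring carbons, while C4 and C9 become the two ring carbons beside the oxygen.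

A path was followed from the saddle point down to both ends. How far have C4-C8 and C9-C6 come at that saddle point, and where does this step stand among its like?

At B3LYP-D3(BJ)/def2-SVP in the gas phase: electronic energies, counted from the minimum at the reactant end of the path; a bond's progress is the share made of its change in Wiberg bond order between the path's two ends. 38.4 kcal/mol up to the saddle point, +12.0 kcal/mol from end to end of the path. The saddle point in numbers: C4-C8 2.09 Å (bond order 0.42) and C9-C6 2.23 Å (bond order 0.36).

The 224 steps of its class, computed alike, have a median of 60% for how far the two breaking bonds have come at the saddle point, and eight of ten lie between 59% and 63%; here it is 60% on the mean: this step lies at that median. Of these steps the half with a reaction energy of +11.2 kcal/mol or under has its saddle points at a median of 60%, the other half at 61%: within a point of each other: in this class the two halves do not part; this step is of the more uphill half. Over 167 classes computed alike the classes' saddle points lie at a median of 26% in the most downhill third of the classes, by their median reaction energies (-107.9 kcal/mol to -35.0 kcal/mol), of 39% in the middle third and of 51% in the third at the uphill end (-7.8 kcal/mol to +38.4 kcal/mol); this step's class, at +11.2 kcal/mol, stands in the last third; for related steps textbooks know this direction, the more downhill the earlier the saddle point, as the Hammond postulate. In this step's class the bonds have come within 3 points of the class's median in eight of ten or more of the steps: so much to allow for on a next step of the class.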